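`CO[C:9](=[S:3])[O:6][c:2]1ccc(C(F)(F)F)cc1`

Look at what sits around the reacting atoms. C2 belongs to a benzene ring, and the trifluoromethyl group stands on the ring carbon opposite C2. O6 links C2 to C9. C9 carries a methoxy group and a double bond to S3. You now have the whole cast, so here is the step as drawn: `CO[C:9](=[S:3])[O:6][c:2]1ccc(C(F)(F)F)cc1>>CO[C:9]([S:3][c:2]1ccc(C(F)(F)F)cc1)=[O:6]`. As drawn, from left to right, this step is a 1,3 shift of an aryl group from oxygen to sulfur in O-aryl thiono compounds.

Which bonds change in the drawing? C2-S3 forms and C2-O6 breaks. O6-C9 rises to a double bond, and C9-S3 drops to a single bond. So the ring carbon ends up on sulfur, and oxygen ends up as the doubly bonded atom on C9.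

Where was the saddle point found? It was optimised at B3LYP-D3(BJ)/def2-SVP, and so were the minima on both sides. Every other level you meet today is a single point on those optimised structures. Two questions are open. How high is the barrier for this step, and how far does that number differ from level to level?

The level is B3LYP-D3(BJ)/def2-SVP in the gas phase, the energies are given in electronic energy and a barrier is counted from the reactant at its lowest located minimum, unless something else is named. Start with the level of the geometry. The calculation gives a barrier of 42.4 kcal/mol above the reactant at its lowest located minimum, in electronic energy at B3LYP-D3(BJ)/def2-SVP in the gas phase. Between the two ends of the step stands a -12.9 kcal/mol reaction energy between the reactant and the product, each at its lowest located minimum, in electronic energy at B3LYP-D3(BJ)/def2-SVP in the gas phase.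

Now stay with the same structures and change the level. What does B3LYP-D3(BJ)/def2-TZVP give you? Its single points yield a barrier of 40.2 kcal/mol above the reactant at its lowest located minimum, in electronic energy at B3LYP-D3(BJ)/def2-TZVP//B3LYP-D3(BJ)/def2-SVP in the gas phase. Going from B3LYP-D3(BJ)/def2-SVP to B3LYP-D3(BJ)/def2-TZVP//B3LYP-D3(BJ)/def2-SVP, in electronic energy in the gas phase, lowers the barrier, counted from the reactant at its lowest located minimum, by 2.2 kcal/mol. For the two ends of the step, you read a -15.6 kcal/mol reaction energy between the reactant and the product, each at its lowest located minimum, in electronic energy at B3LYP-D3(BJ)/def2-TZVP//B3LYP-D3(BJ)/def2-SVP in the gas phase.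

And what about M06-2X/def2-TZVP, on those same structures? Here you find a barrier of 46.1 kcal/mol above the reactant at its lowest located minimum, in electronic energy at M06-2X/def2-TZVP//B3LYP-D3(BJ)/def2-SVP in the gas phase. For the two ends, the calculation has a -13.2 kcal/mol reaction energy between the reactant and the product, each at its lowest located minimum, in electronic energy at M06-2X/def2-TZVP//B3LYP-D3(BJ)/def2-SVP in the gas phase. Set this level against the geometry's own: going from B3LYP-D3(BJ)/def2-SVP to M06-2X/def2-TZVP//B3LYP-D3(BJ)/def2-SVP, in electronic energy in the gas phase, raises the barrier, counted from the reactant at its lowest located minimum, by 3.7 kcal/mol.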